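`CO[C:4]#[CH:3].C[S:8][OH:6]`

In the alkyne, a methoxy group sits on C4 of the carbon-carbon triple bond, and C3 at the other end carries one hydrogen. In the sulfenic acid, S8 bears a methyl group and O6, and O6 carries H6. The reaction as drawn is `CO[C:4]#[CH:3].C[S:8][OH:6]>>CO/[CH:4]=[CH:3]/[S@:8](C)=[O:6]`.

The step drawn here, read from left to right, is a syn addition of a sulfenic acid to an alkyne over five centres, giving the vinyl sulfoxide.

Two bonds form, C4-H6 and C3-S8, and one breaks, O6-H6. The carbon-carbon triple bond of the alkyne becomes a double bond in the product, and O6 stays attached to S8 as the sulfoxide oxygen, with the O6-S8 bond going from single to double as drawn. This step passes through one saddle point, yet its barrier can be quoted as several numbers. From which starting point is the climb counted, how does the number respond to the method applied to the same structures, and what does a surrounding continuum do to it?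

Unless something else is named, barriers are counted from the separated molecules and given in electronic energy, in the gas phase, at ωB97M-V/def2-TZVP//B3LYP-D3(BJ)/def2-SVP. For this saddle point, the calculation gives a barrier that comes to 15.1 kcal/mol in electronic energy above the separated molecules at ωB97M-V/def2-TZVP//B3LYP-D3(BJ)/def2-SVP in the gas phase. The two partners can also meet in a complex, and that minimum is a starting point of its own. The same saddle point then carries a barrier that comes to 20.7 kcal/mol in electronic energy above the complex of the two partners at ωB97M-V/def2-TZVP//B3LYP-D3(BJ)/def2-SVP in the gas phase. How far apart do the two zeros lie with the method that produced the geometries? Counted from the complex of the two partners the barrier in electronic energy at B3LYP-D3(BJ)/def2-SVP in the gas phase is 7.7 kcal/mol higher than counted from the separated molecules. One caution: in a basis of this size each partner borrows the other's basis functions once the two are close, which lowers the complex and the transition state by a few kcal/mol against the separated molecules (basis-set superposition).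

The next question concerns the method alone, with the structures held fixed. One set of structures, the saddle point and the minima on both sides as optimised at B3LYP-D3(BJ)/def2-SVP, gives a barrier in electronic energy above the separated molecules in the gas phase of 9.1 kcal/mol at B3LYP-D3(BJ)/def2-SVP, 11.1 kcal/mol at B3LYP-D3(BJ)/def2-TZVP, 17.7 kcal/mol at M06-2X/6-311+G(d,p), 15.9 kcal/mol at M06-2X/def2-TZVP and 15.1 kcal/mol at ωB97M-V/def2-TZVP. How large is each shift against the method of the geometries? In electronic energy in the gas phase, the change from B3LYP-D3(BJ)/def2-SVP to B3LYP-D3(BJ)/def2-TZVP//B3LYP-D3(BJ)/def2-SVP raises the barrier, counted from the separated molecules, by 2.0 kcal/mol. Likewise, in electronic energy in the gas phase, the change from B3LYP-D3(BJ)/def2-SVP to M06-2X/def2-TZVP//B3LYP-D3(BJ)/def2-SVP raises the barrier, counted from the separated molecules, by 6.8 kcal/mol. With the remaining basis, in electronic energy in the gas phase, the change from B3LYP-D3(BJ)/def2-SVP to M06-2X/6-311+G(d,p)//B3LYP-D3(BJ)/def2-SVP raises the barrier, counted from the separated molecules, by 8.6 kcal/mol.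

What happens once a continuum surrounds the molecules? Going from the gas phase to a conductor-like polarizable continuum model of toluene at B3LYP-D3(BJ)/def2-SVP, in electronic energy, raises the barrier, counted from the separated molecules, by 1.9 kcal/mol, and going from the gas phase to the SMD (solvation model based on density) continuum model of toluene at B3LYP-D3(BJ)/def2-SVP, in electronic energy, raises the barrier, counted from the separated molecules, by 1.1 kcal/mol. For the second solvent, going from the gas phase to a conductor-like polarizable continuum model of acetonitrile at B3LYP-D3(BJ)/def2-SVP, in electronic energy, raises the barrier, counted from the separated molecules, by 3.2 kcal/mol, and going from the gas phase to the SMD (solvation model based on density) continuum model of acetonitrile at B3LYP-D3(BJ)/def2-SVP, in electronic energy, raises the barrier, counted from the separated molecules, by 2.5 kcal/mol.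

Where does the step lead?

The path has a -36.0 kcal/mol reaction energy in electronic energy between the minima at the two ends of the path at ωB97M-V/def2-TZVP//B3LYP-D3(BJ)/def2-SVP in the gas phase. The step shows a -28.2 kcal/mol reaction energy in electronic energy between the minima at the two ends of the path at B3LYP-D3(BJ)/def2-SVP in the gas phase.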